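On seeing `C/[N:9]=[C:5](C#N)/[CH:2]=[C:7](/C)[CH3:4]>>C[NH:9]/[C:5](C#N)=[CH:2]\[C:7](C)=[CH2:4]` the forecaster thought of one cyclic movement through H4, C4, C7, C2, C5 and N9. As drawn, from left to right, this step is a [1,5] sigmatropic shift of hydrogen from a methyl group, cis to the imine carbon and facing the lone pair of nitrogen, to the nitrogen of a 1-azadiene, giving a dienamine.

What can be read off the drawing alone? H4-N9 forms and H4-C4 breaks. C4-C7 rises to a double bond and C2-C5 rises to a double bond, while C7-C2 drops to a single bond and C5-N9 drops to a single bond. The imine carbon C5 carries the cyano group, and C7 carries a second methyl group beside the one that gives up H4. The drawing fixes which atoms move. It gives no height and no distance, and those are the things that have to be known.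

What should set the height of the climb? The forecaster reasoned that the barrier would come mostly from the cost of bending the hydrogen across the cycle and from a partial loss of conjugation at the transition state. A shift ending on nitrogen should be a little easier than an all-carbon one. The forecaster argued that the nitrogen lone pair and the polar imine bond would help the hydrogen move with some protic character. The cyano group on C5 should stabilize the negative charge developing on the carbon framework. Those arguments were expected to yield a figure for the barrier.

And where should the hydrogen stand at the top? The forecaster pictured it roughly midway between C4 and N9. The forecaster reasoned that a nitrogen-hydrogen bond was intrinsically the shorter kind. The forming H4-N9 distance should therefore be somewhat shorter than the breaking H4-C4 distance. The forecaster expected a step close to thermoneutral with a symmetric cyclic character. Those two features should place the transition state in the middle of the path.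

Each of these is an argument, and none of them is yet a number. Which energy is meant has to be fixed before any height can be named: here the level is ωB97M-V/def2-TZVP//B3LYP-D3(BJ)/def2-SVP in the gas phase, energies are told in electronic energy and a barrier is measured from the minimum at the reactant end of the path, save where something else is named. How high is the climb on that footing? The calculation gives a 29.4 kcal/mol barrier at ωB97M-V/def2-TZVP//B3LYP-D3(BJ)/def2-SVP in the gas phase, in electronic energy, above the minimum at the reactant end of the path. The blind forecast of 31.0 kcal/mol for the barrier in electronic energy above the minimum at the reactant end of the path at ωB97M-V/def2-TZVP//B3LYP-D3(BJ)/def2-SVP in the gas phase turned out 1.6 kcal/mol too high, which counts as a hit.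

A barrier alone leaves open what sort of point sits at its top. The optimised structure there has a single imaginary frequency of 1780i cm-1, and the path runs in one stage.

Now the distances. What has happened to the bond that H4 leaves? The starting structure has H4-C4 at 1.10 Å at the reactant end of the path, and the transition state has H4-C4 at 1.39 Å at the transition state. The forecast of 1.40 Å for H4-C4 turned out 0.01 Å too long, which counts as a hit. What of the bond that H4 reaches? On the nitrogen side the path offers H4-N9 at 1.02 Å at the product end of the path, set against H4-N9 at 1.32 Å at the transition state. The forecast of 1.33 Å for H4-N9 turned out 0.01 Å too long, which counts as a hit.

A common scale for the bonds needs a definition: the bond orders are of Wiberg's kind, in the IAO basis and the charges are IAO charges, at B3LYP-D3(BJ)/def2-SVP. How far has each bond travelled on that scale? The transition state shows H4-N9 with a bond order of 0.44 at the transition state and H4-C4 with a bond order of 0.45. Around the cycle it has C4-C7 with a bond order of 1.32 and C2-C5 with a bond order of 1.30. The remaining two bonds of the cycle show C7-C2 with a bond order of 1.44 and C5-N9 with a bond order of 1.46.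

Bond orders at one point still need their two ends beside them. Set against the distance each has to cover, H4-N9 has covered 50% of the way to its product bond order, and H4-C4 has covered 53% of the way to its product bond order. The two forming and breaking bonds have made 51% of their change in bond order on average. What does the motion across the top look like? In that motion, of the stretching of the two forming and breaking bonds in the imaginary mode, H4-N9 makes up 53%. Seen from the other bond, of the stretching of the two forming and breaking bonds in the imaginary mode, H4-C4 makes up 47%. Is the movement balanced between the two bonds to hydrogen? The calculation assigns a synchronicity of 0.97 at the transition state, and H4-C4 and H4-N9 are about equally far along at the transition state.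

What remains is the position of the transition state along the path. The blind forecast that the transition state would be central holds: the transition state is central.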